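Which groups sit on the reacting atoms? The drawing shows them: `[CH3:8][OH:1].C[C:9](C)=[N:7]c1ccncc1>>[CH2:8]=[O:1].C[CH:9](C)[NH:7]c1ccncc1`. As drawn, from left to right, this step is an uncatalysed transfer of two hydrogens from an alcohol to an imine. C8 is a methyl carbon on the hydroxyl oxygen O1, and H8 is one of its hydrogens. C9 carries two methyl groups and a double bond to N7, and N7 carries a pyridine ring. As drawn, H8-C8 breaks, O1-H1 breaks, H8-C9 forms and H1-N7 forms, while C8-O1 rises to a double bond and C9-N7 drops to a single bond.

What could be expected from these structures alone? The forecaster reasoned that two hydrogens in flight at once would make this step costly. It argued that the carbon-hydrogen bond of the alcohol would be a poor hydride source and would have to break before the new bond at the imine carbon formed. The forecaster thought that the two methyl groups would hinder the approach and make that carbon a weaker acceptor. It judged that the effects of the pyridine ring on nitrogen and on the imine carbon would roughly offset. For the overall energy the forecaster reasoned that dehydrogenating the alcohol would be strongly uphill and that hydrogenating the imine would pay back a smaller amount. It expected the aryl group to stabilise both sides and do little to tip the balance. It concluded that the products would lie above the reactants.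

A barrier needs a convention before it means anything. Barriers are counted from the separated molecules; unless something else is named they are given in electronic energy, in the gas phase, at ωB97M-V/def2-TZVP//B3LYP-D3(BJ)/def2-SVP. What height does that convention assign to this saddle point? The calculation gives a barrier of 31.5 kcal/mol in electronic energy above the separated molecules at ωB97M-V/def2-TZVP//B3LYP-D3(BJ)/def2-SVP in the gas phase. The blind forecast of 39.0 kcal/mol for the barrier in electronic energy above the separated molecules at ωB97M-V/def2-TZVP//B3LYP-D3(BJ)/def2-SVP in the gas phase was 7.5 kcal/mol too high.

Is that the whole answer, or does the kind of energy matter? The first correction yields a barrier of 30.9 kcal/mol in electronic energy with zero-point energy above the separated molecules at ωB97M-V/def2-TZVP//B3LYP-D3(BJ)/def2-SVP in the gas phase. Next comes a barrier of 29.4 kcal/mol in enthalpy above the separated molecules at ωB97M-V/def2-TZVP//B3LYP-D3(BJ)/def2-SVP in the gas phase. The free energy of activation is the free-energy gap between the saddle point and the separated molecules, the quantity that enters a rate constant. For this step the calculation arrives at a barrier of 44.7 kcal/mol in free energy (harmonic, 1 atm) above the separated molecules at ωB97M-V/def2-TZVP//B3LYP-D3(BJ)/def2-SVP in the gas phase. Do the low modes matter? Their treatment after Grimme yields a barrier of 44.2 kcal/mol in free energy (low modes after Grimme, 1 atm) above the separated molecules at ωB97M-V/def2-TZVP//B3LYP-D3(BJ)/def2-SVP in the gas phase. And the standard state? The harmonic treatment there yields a barrier of 42.8 kcal/mol in free energy (harmonic, 1 M) above the separated molecules at ωB97M-V/def2-TZVP//B3LYP-D3(BJ)/def2-SVP in the gas phase. With both choices made, the figure is a barrier of 42.3 kcal/mol in free energy (low modes after Grimme, 1 M) above the separated molecules at ωB97M-V/def2-TZVP//B3LYP-D3(BJ)/def2-SVP in the gas phase.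

Does the number survive a change of method on the same geometries? The barrier in electronic energy above the separated molecules in the gas phase, always with the saddle point and the minima on both sides as optimised at B3LYP-D3(BJ)/def2-SVP, comes to 19.8 kcal/mol at B3LYP-D3(BJ)/def2-SVP, 22.3 kcal/mol at B3LYP-D3(BJ)/6-31G(d), 26.5 kcal/mol at B3LYP-D3(BJ)/def2-TZVP, 24.4 kcal/mol at PBE0-D3(BJ)/def2-TZVP and 31.5 kcal/mol at ωB97M-V/def2-TZVP. Taken one at a time, set against B3LYP-D3(BJ)/def2-SVP, B3LYP-D3(BJ)/6-31G(d)//B3LYP-D3(BJ)/def2-SVP raises the barrier, counted from the separated molecules, by 2.5 kcal/mol, both in electronic energy in the gas phase. Likewise, set against B3LYP-D3(BJ)/def2-SVP, B3LYP-D3(BJ)/def2-TZVP//B3LYP-D3(BJ)/def2-SVP raises the barrier, counted from the separated molecules, by 6.7 kcal/mol, both in electronic energy in the gas phase. The third comparison is that set against B3LYP-D3(BJ)/def2-SVP, PBE0-D3(BJ)/def2-TZVP//B3LYP-D3(BJ)/def2-SVP raises the barrier, counted from the separated molecules, by 4.6 kcal/mol, both in electronic energy in the gas phase.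

What does a surrounding continuum do? Going from the gas phase to a conductor-like polarizable continuum model of acetonitrile at B3LYP-D3(BJ)/def2-SVP, in electronic energy, raises the barrier, counted from the separated molecules, by 1.7 kcal/mol. The next model brings a parallel entry: going from the gas phase to the SMD (solvation model based on density) continuum model of acetonitrile at B3LYP-D3(BJ)/def2-SVP, in electronic energy, raises the barrier, counted from the separated molecules, by 1.5 kcal/mol. Then, going from the gas phase to a conductor-like polarizable continuum model of toluene at B3LYP-D3(BJ)/def2-SVP, in electronic energy, raises the barrier, counted from the separated molecules, by 1.1 kcal/mol. Finally, going from the gas phase to the SMD (solvation model based on density) continuum model of toluene at B3LYP-D3(BJ)/def2-SVP, in electronic energy, moves the barrier, counted from the separated molecules, by 0.9 kcal/mol, which counts as about the same.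

Where does the step lead? The path ends with a reaction energy in electronic energy between the minima at the two ends of the path at B3LYP-D3(BJ)/def2-SVP in the gas phase that comes to -0.8 kcal/mol. It also shows a reaction energy in electronic energy between the minima at the two ends of the path at ωB97M-V/def2-TZVP//B3LYP-D3(BJ)/def2-SVP in the gas phase that comes to -0.3 kcal/mol. The two sides have a reaction energy in electronic energy between the separate, relaxed molecules of the two sides at ωB97M-V/def2-TZVP//B3LYP-D3(BJ)/def2-SVP in the gas phase that comes to -1.4 kcal/mol. The blind forecast of 6.0 kcal/mol for the reaction energy in electronic energy between the separate, relaxed molecules of the two sides at ωB97M-V/def2-TZVP//B3LYP-D3(BJ)/def2-SVP in the gas phase was 7.4 kcal/mol too high.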